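Which bonds have to be made, and which broken, in `Cl[C:5]#[N+:8][O-:6].CO[C:4]1=[CH:1]C(=O)CCC1>>CO[C@@:4]12CCCC(=O)[C@@H:1]1[O:6][N:8]=[C:5]2Cl`? As drawn, from left to right, this step is a 1,3-dipolar cycloaddition of a nitrile oxide to an alkene. Two bonds have to form, C5-C4 and O6-C1, and you will find none that breaks outright. Now look at the two molecules. On the left you have a nitrile oxide: a chain of chlorine, C5, N8 and O6, with a triple bond from C5 to N8, a formal positive charge on N8 and a formal negative charge on O6. Beside it stands a ketone in a ring of six carbons. Where is its double bond? Between C4 and C1. C4 carries a methoxy group and a ring methylene; C1 carries one hydrogen and is joined to the carbonyl carbon. The alkene therefore has two different ends, and you have to ask which end of the nitrile oxide goes where. As drawn, C5 goes to C4, the carbon with the methoxy group, and O6 goes to C1, the carbon beside the carbonyl group. What happens to the multiple bonds? C5-N8 drops to a double bond, and C4-C1 drops to a single bond. At the saddle point the reacting atoms form a ring of five atoms. What is new in the product? A ring through C4, C1, O6, N8 and C5, fused to the old carbocycle along C4-C1, with the formal charges gone. C5 keeps its chlorine and now bears C4, C4 keeps its methoxy group, and C1 now bears O6 beside its hydrogen. Counted from the separated molecules: electronic energies, gas phase, geometries from B3LYP-D3(BJ)/def2-SVP throughout. This step's barrier reads 10.4 kcal/mol at B3LYP-D3(BJ)/def2-SVP and 13.5 kcal/mol at B3LYP-D3(BJ)/def2-TZVP, a move by +3.1 kcal/mol. Eight of ten of the 1,453 steps of its class computed alike show a move between +2.1 kcal/mol and +4.0 kcal/mol, with a median of +2.9 kcal/mol: this step lies inside that span. In eight of ten or more of these steps the class's median, added to the barrier at B3LYP-D3(BJ)/def2-SVP, gave the barrier at B3LYP-D3(BJ)/def2-TZVP to within 1.1 kcal/mol: on a next step of the class computed alike allow for that much. For this step the sum is 13.3 kcal/mol and the barrier at B3LYP-D3(BJ)/def2-TZVP 13.5 kcal/mol: 0.2 kcal/mol apart, within the allowance.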